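Let us read off the board what sits on the reacting atoms: `O=c1o[cH:4][cH:5][c:6](-c2ccccc2)[cH:1]1.FC(F)(F)[C:2]#[CH:8]>>O=C1O[C@@H:4]2[CH:5]=[C:6](c3ccccc3)[C@H:1]1[C:2](C(F)(F)F)=[CH:8]2`. In the ring, C4 is bonded to the ring oxygen, C1 is bonded to the carbonyl carbon, and C6, next to C1, carries the phenyl group. On the alkyne, C2 carries the trifluoromethyl group and C8 carries a hydrogen. Two new bonds form, C1-C2 and C4-C8.

As drawn, from left to right, this step is a Diels-Alder reaction of a 2-pyrone with an alkyne.

What should we make of it from the structures alone? The forecaster reasoned that the trifluoromethyl group would drain electron density from the alkyne and that the ring oxygen would push density into the ring. The forecaster judged that electronic match reasonable. The forecaster thought that the delocalization given up by the ring and the sluggishness of alkynes would work against the reaction. The forecaster concluded that the barrier would lie below that of an unactivated alkyne and above that of a strongly activated alkene. The forecaster expected a clearly downhill step, since two new bonds would replace an alkyne bond and the diene conjugation, and that the lost delocalization would eat into the gain.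

We need a convention before any energy goes on the board: what follows is electronic energy at ωB97M-V/def2-TZVP on geometries from B3LYP-D3(BJ)/def2-SVP in the gas phase wherever nothing else is named, with each barrier counted from the separated molecules. For the climb to the saddle point, the calculation gives a 19.8 kcal/mol barrier in electronic energy above the separated molecules at ωB97M-V/def2-TZVP//B3LYP-D3(BJ)/def2-SVP in the gas phase. The blind forecast of 26.0 kcal/mol for the barrier in electronic energy above the separated molecules at ωB97M-V/def2-TZVP//B3LYP-D3(BJ)/def2-SVP in the gas phase lies 6.2 kcal/mol over the calculated value.

Now, from where do we count? The partners also form a complex at the reactant end of the path, and from there we write a 26.1 kcal/mol barrier in electronic energy above the complex of the two partners at ωB97M-V/def2-TZVP//B3LYP-D3(BJ)/def2-SVP in the gas phase. Counted from the complex of the two partners the barrier in electronic energy at B3LYP-D3(BJ)/def2-SVP in the gas phase is 8.6 kcal/mol higher than counted from the separated molecules. Keep basis-set superposition in mind: with a double-zeta basis, partners that sit close use each other's basis functions, so the complex and the saddle point both come out a few kcal/mol too low relative to the separated molecules.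

Next we keep the geometries fixed and change the method. Side by side, the barrier in electronic energy above the separated molecules in the gas phase, always with the saddle point and the minima on both sides as optimised at B3LYP-D3(BJ)/def2-SVP, comes to 15.1 kcal/mol at B3LYP-D3(BJ)/def2-SVP, 14.5 kcal/mol at B3LYP-D3(BJ)/6-31G(d), 19.3 kcal/mol at B3LYP-D3(BJ)/def2-TZVP, 16.3 kcal/mol at PBE0-D3(BJ)/def2-TZVP and 19.8 kcal/mol at ωB97M-V/def2-TZVP. We take the shifts one at a time. Set against B3LYP-D3(BJ)/def2-SVP, B3LYP-D3(BJ)/6-31G(d)//B3LYP-D3(BJ)/def2-SVP moves the barrier, counted from the separated molecules, by 0.6 kcal/mol, which counts as about the same, both in electronic energy in the gas phase. On the same reference, set against B3LYP-D3(BJ)/def2-SVP, B3LYP-D3(BJ)/def2-TZVP//B3LYP-D3(BJ)/def2-SVP raises the barrier, counted from the separated molecules, by 4.2 kcal/mol, both in electronic energy in the gas phase. The remaining entry is a change of functional, and set against B3LYP-D3(BJ)/def2-SVP, PBE0-D3(BJ)/def2-TZVP//B3LYP-D3(BJ)/def2-SVP raises the barrier, counted from the separated molecules, by 1.2 kcal/mol, both in electronic energy in the gas phase.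

Last on the board come the solvent shifts. Going from the gas phase to a conductor-like polarizable continuum model of acetonitrile at B3LYP-D3(BJ)/def2-SVP, in electronic energy, moves the barrier, counted from the separated molecules, by 0.1 kcal/mol, which counts as about the same, and going from the gas phase to the SMD (solvation model based on density) continuum model of acetonitrile at B3LYP-D3(BJ)/def2-SVP, in electronic energy, moves the barrier, counted from the separated molecules, by 0.7 kcal/mol, which counts as about the same. The second solvent gets its own pair of models. Going from the gas phase to a conductor-like polarizable continuum model of toluene at B3LYP-D3(BJ)/def2-SVP, in electronic energy, moves the barrier, counted from the separated molecules, by 0.1 kcal/mol, which counts as about the same, and going from the gas phase to the SMD (solvation model based on density) continuum model of toluene at B3LYP-D3(BJ)/def2-SVP, in electronic energy, moves the barrier, counted from the separated molecules, by 0.1 kcal/mol, which counts as about the same.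

Where does the step lead? This step has a -40.0 kcal/mol reaction energy in electronic energy between the minima at the two ends of the path at ωB97M-V/def2-TZVP//B3LYP-D3(BJ)/def2-SVP in the gas phase. The board also carries a -36.7 kcal/mol reaction energy in electronic energy between the minima at the two ends of the path at B3LYP-D3(BJ)/def2-SVP in the gas phase. We add a -46.4 kcal/mol reaction energy in electronic energy between the separate, relaxed molecules of the two sides at ωB97M-V/def2-TZVP//B3LYP-D3(BJ)/def2-SVP in the gas phase. The blind forecast of -31.0 kcal/mol for the reaction energy in electronic energy between the separate, relaxed molecules of the two sides at ωB97M-V/def2-TZVP//B3LYP-D3(BJ)/def2-SVP in the gas phase lies 15.4 kcal/mol over the calculated value.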